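Student: How close can somebody get to the barrier and the transition state of this step with only the structures to go on?

Tutor: Begin with what the forecaster could see, and what it could not. It had the structures, the bonds that change, the level, the medium and the question. It had no number of the calculation: no energy, no distance, no bond order. Let us look at what it looked at. The reaction as drawn is `C[N+:4](=[CH2:6])[N-:1]C(=O)C(F)(F)F.COC[CH:5]=[CH2:9]>>COC[C@@H:5]1[CH2:6][N:4](C)[N:1](C(=O)C(F)(F)F)[CH2:9]1`. As drawn, from left to right, this step is a 1,3-dipolar cycloaddition of an azomethine imine to an alkene. Partner A is `[CH2:6]=[N+:4](C)[N-:1]C(=O)C(F)(F)F`, which bears N1, N4 and C6, and partner B is `[CH2:9]=[CH:5]COC`, which bears C5 and C9.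

Read partner A atom by atom. N4 carries a methyl group and a double bond to the methylene carbon C6, and it bears the positive formal charge. N1 bears the negative formal charge and the trifluoroacetyl group. In partner B the double bond joins C5 and C9, and C5 carries the methoxymethyl group. On the product side C6-C5 forms and N1-C9 forms, while C6-N4 drops to a single bond and C5-C9 drops to a single bond. The new ring runs from C5 to C6, on to N4 and N1, to C9 and back to C5. The product holds a five-membered ring.

The forecaster reasoned that the trifluoroacetyl group would pull charge away from N1. It reasoned that C6 would then be the strongly electrophilic end of partner A, and that N1 would be only modestly nucleophilic. The forecaster judged the alkene essentially unactivated, since the methoxymethyl group would barely polarize the double bond. The forecaster assumed that the acyl group would stabilize partner A. The forecaster inferred its barrier from these two points. The forecaster expected C6-C5 to be the longer of the two forming bonds at the transition state, since C5 would be the more encumbered carbon. It expected N1 to come closer to the open terminal carbon C9. The forecaster pictured a transition state about midway along the path, neither early nor product-like.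

Now to the calculation. The saddle point it locates has the endo shape and a single imaginary frequency of 330i cm-1. Along the path the bonds change in one stage. C6-C5 makes up 74% of the stretching of the two forming bonds in the imaginary mode, and N1-C9 makes up 26% of the stretching of the two forming bonds in the imaginary mode.

Take the distances next, one new bond at a time. For the bond from C6 to C5, the path ends with a C6-C5 distance of 1.54 Å at the product end of the path, and the saddle point shows a C6-C5 distance of 2.18 Å at the transition state. The forecast of 2.30 Å for C6-C5 is 0.12 Å longer than the calculated value and counts as a hit. The other new bond runs from N1 to C9. There the path ends with an N1-C9 distance of 1.48 Å at the product end of the path, and the saddle point shows an N1-C9 distance of 2.25 Å at the transition state. On this distance, the forecast of 2.20 Å for N1-C9 is 0.05 Å shorter than the calculated value and counts as a hit. The forecast that C6-C5 would be the longer of the two forming bonds does not hold, however: at the transition state it is the shorter.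

Next come the bond orders. The charges are IAO charges and the bond orders are of Wiberg's kind, in the IAO basis, at B3LYP-D3(BJ)/def2-SVP. The saddle point carries a C6-C5 bond order of 0.37 at the transition state and an N1-C9 bond order of 0.29. The two bonds drawn double in the reactants stand at a C6-N4 bond order of 1.40 and a C5-C9 bond order of 1.54. How far have the new bonds come? C6-C5 has made 36% of its change in bond order, and N1-C9 has made 28% of its change in bond order. The two forming bonds have made 32% of their change in bond order on average, and the structure has a synchronicity of 0.88 at the transition state. The blind forecast that the transition state would be central does not hold: the transition state is early.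

Between the two molecules, partner A has taken up 0.03 e of charge at the transition state, and partner B has given up 0.03 e of charge at the transition state.

That leaves the energy. The level is ωB97M-V/def2-TZVP//B3LYP-D3(BJ)/def2-SVP in the gas phase, the energies are given in electronic energy and a barrier is counted from the separated molecules, unless something else is named. What does reaching this geometry cost each molecule? The electronic distortion energy of partner B at B3LYP-D3(BJ)/def2-SVP in the gas phase, 8.2 kcal/mol, is smaller than that of partner A, 15.3 kcal/mol. Set against those costs stands an electronic interaction energy of -21.5 kcal/mol between the two distorted partners at the transition state at B3LYP-D3(BJ)/def2-SVP in the gas phase. The step as a whole comes out with a reaction energy of -47.3 kcal/mol at ωB97M-V/def2-TZVP//B3LYP-D3(BJ)/def2-SVP in the gas phase, in electronic energy, between the separate, relaxed molecules of the two sides. Now for the height of the climb. One set of structures, the saddle point and the minima on both sides as optimised at B3LYP-D3(BJ)/def2-SVP, gives a barrier in electronic energy above the separated molecules in the gas phase of 2.1 kcal/mol at B3LYP-D3(BJ)/def2-SVP, 11.2 kcal/mol at B3LYP/6-31G(d), 7.3 kcal/mol at ωB97X-D/6-311+G(d,p), 4.9 kcal/mol at ωB97X-D/def2-SVP and 8.8 kcal/mol at ωB97M-V/def2-TZVP. The blind forecast of 20.0 kcal/mol for the barrier in electronic energy above the separated molecules at ωB97M-V/def2-TZVP//B3LYP-D3(BJ)/def2-SVP in the gas phase lies 11.2 kcal/mol over the calculated value.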